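I start with what the forecaster had. It saw the structures, the bonds that change, the level, the medium and the question. It saw no number of the calculation. I take the same drawing and read it: `[c:1]1([O-:3])nc(nc(c1F)C)-c1cc(-c2nocc2)n(n1)Cc1c(F)cccc1.Fc1ccc(cc1)[CH2:6][Br:8]>>c1c(-c2nocc2)n(Cc2c(cccc2)F)nc1-c1nc(C)c([c:1](n1)[O:3][CH2:6]c1ccc(F)cc1)F.[Br-:8]`

The drawing shows a halide displacement at carbon by an aryloxide.

What can I read off? In the substrate, O3 carries the negative charge and is bonded to C1. A fluorine stands on the ring carbon next to C1. In the fluorobenzyl bromide, C6 is the methylene carbon, bonded to Br8, and the ring fluorine stands para to it. Two drawn changes matter: O3-C6 forms and C6-Br8 breaks. In the product, O3 is bonded to both C1 and C6, and Br8 stands alone as bromide.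

Now the forecaster's reasoning, one step at a time. The forecaster pictured O3 attacking C6 from the back side, with bromide leaving opposite. The forecaster judged the nucleophile to be fairly soft and weak for an oxyanion. It reasoned that the charge would be spread onto the ring nitrogens and drawn off by the ring fluorine and the azole. The forecaster expected the benzylic position to favour the electrophile. Bromide should be a good leaving group. It argued that the charge would enjoy stabilisation once the two molecules were bound, and that this should raise the barrier. The forecaster inferred one value for the barrier from these reasons. The forecaster reasoned that the weak nucleophile and the benzylic centre would give a stretched carbon-bromine bond and a long carbon-oxygen bond at the transition state.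

I turn to the calculation.

Both energies and geometries are those of OrbMol v2, which is a neural network potential.

The scale is gas-phase electronic energy, from the complex of the two partners, where nothing else is named.

How high is the climb? The calculation finds a barrier of 16.0 kcal/mol. The blind forecast of 13.0 kcal/mol for the barrier was 3.0 kcal/mol too low. The path began from a single initial conformer.

Now the bonds, and I need one convention for them. GFN2-xTB yielded charges and Wiberg bond orders.

I take the bond that breaks. The computed structures have C6-Br8 of length 1.98 Å in the path's first minimum and a C6-Br8 distance of 2.49 Å in the transition state. The forecast of 2.36 Å for C6-Br8 lay 0.13 Å too short. Its bonding at the saddle point appears as C6-Br8 with a bond order of 0.49. I note the oxygen's bond to the ring here too: C1-O3 with a bond order of 1.42.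

What about charge? The substrate has given up charge at the transition state, and the fluorobenzyl bromide has taken up charge at the transition state.

I finish with the bond that forms. Its bonding appears as O3-C6 with a bond order of 0.27 at the transition state. Its computed lengths are an O3-C6 distance of 1.45 Å at the product end of the path and an O3-C6 distance of 2.13 Å at the transition state. The forecast of 2.03 Å for O3-C6 proved 0.10 Å too short. The potential aims to copy ωB97M-V/def2-TZVPD.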